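`CC[C:8](=[O:7])/[CH:1]=[C:3](/C)[O:4][C:5](=O)SC`

Notes to self, reading the drawing first. C5 is a carbonyl carbon that also carries a methylthio group, and it is bonded to O4. O4 sits on C3, which bears a methyl group and is double-bonded to C1. C1 is joined to C8, and C8 carries an ethyl group and the ketone oxygen O7. The reaction as drawn is `CC[C:8](=[O:7])/[CH:1]=[C:3](/C)[O:4][C:5](=O)SC>>CC/[C:8]([O:7][C:5](=O)SC)=[CH:1]/[C:3](C)=[O:4]`. The step drawn here, read from left to right, is a 1,5-shift of an acyl group between the two oxygens of an enol ester of a 1,3-dicarbonyl compound.

O7-C5 forms and O4-C5 breaks. On the drawing C8-C1 rises to a double bond and C3-O4 rises to a double bond, while O7-C8 drops to a single bond and C1-C3 drops to a single bond.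

From the structures one would expect the chain C8, C1, C3 to hold O7 and O4 close enough for C5 to bridge them in a cyclic arrangement. The forecaster reasoned that O7 would attack C5 as a nucleophile and that O4 would depart as the leaving group. The forecaster argued that trading an ethyl ketone for a methyl ketone should leave the two ends close in energy, so the transition state should lie near the midpoint of the path. The forecaster reasoned that addition to the carbonyl would come before loss of the leaving group, so O7-C5 should change ahead of O4-C5. The forecaster expected no discrete tetrahedral intermediate, so the path should run as one continuous stage through a single transition state. The forecaster thought C5 would be a moderate electrophile and O7 a weak nucleophile, and it judged that the cyclic geometry would offset them in its estimate of the barrier.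

Energies next. Unless something else is named, an energy here is an electronic energy at B3LYP-D3(BJ)/def2-SVP in the gas phase, and a barrier is counted from the minimum at the reactant end of the path. By bond order is meant the Wiberg bond order in the IAO basis.

The atoms to watch are O7, O4 and C5, and at 3% of the stretch of the path in which the bonds change the electronic energy at B3LYP-D3(BJ)/def2-SVP in the gas phase is 7.4 kcal/mol above the minimum at the reactant end of the path, with O7-C5 at 2.30 Å (bond order 0.07), O4-C5 at 1.40 Å (0.93).

Where does the transition state lie? The transition state comes at 50% of the stretch of the path in which the bonds change. The blind forecast that the transition state would be central holds: judged by how far the bond changes have come, the transition state is central.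

How high does it stand? The calculation gives a barrier in electronic energy above the minimum at the reactant end of the path at B3LYP-D3(BJ)/def2-SVP in the gas phase that comes to 18.4 kcal/mol. Beside it stands a barrier in electronic energy above the minimum at the reactant end of the path at ωB97M-V/def2-TZVP//B3LYP-D3(BJ)/def2-SVP in the gas phase that comes to 19.1 kcal/mol. On the height, the blind forecast of 27.0 kcal/mol for the barrier in electronic energy above the minimum at the reactant end of the path at B3LYP-D3(BJ)/def2-SVP in the gas phase came out 8.6 kcal/mol too high.

Do O7-C5 and O4-C5 change together or one after the other? O7-C5 reaches half of its change at 48% of the stretch of the path in which the bonds change, and O4-C5 reaches half of its change at 53% of that stretch. Concerning the sequence, the blind forecast that O7-C5 would change before O4-C5 along the path stays open: the calculation does not settle it. The forecast that the path would run in one stage holds: the path runs in one stage.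

Returning to O7, O4 and C5: at 97% of the stretch of the path in which the bonds change the electronic energy at B3LYP-D3(BJ)/def2-SVP in the gas phase is 6.1 kcal/mol above the minimum at the reactant end of the path, with O7-C5 at 1.40 Å (bond order 0.93), O4-C5 at 2.31 Å (0.06). The point at 97% of that stretch is not the path's end: its energy stands 5.6 kcal/mol above the minimum at the product end of the path. The step comes with a reaction energy of 0.5 kcal/mol in electronic energy between the minima at the two ends of the path at B3LYP-D3(BJ)/def2-SVP in the gas phase.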